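Look at the two trienes on the board, `[CH2:8]=[CH:6]/[CH:7]=[CH:3]\[CH:9]=[CH:2]/F` and `[CH2:8]=[CH:6]/[CH:7]=[CH:3]\[CH:9]=[CH:2]/C(C)=O`. What sits where? Each chain runs from a methylene end at C8 through C6, C7, C3 and C9 to C2. The one change is the group on C2: a fluorine atom in the fluoro member, an acetyl group in the acetyl member. Which bond matters here? C8-C2 forms and the ring closes, and you can see that the varied group stands directly on an atom that gains a bond.

What might you expect from the drawings alone? The forecaster reasoned from the structures and nothing more. It reasoned that fluorine would be uncomfortable on a flat alkene carbon and that it would be happier on a tetrahedral one. It expected that discomfort to ease as C2 bent out of plane. It reasoned that the acetyl group would enjoy conjugation with the triene in the reactant and that this conjugation would be largely lost at the transition state. It concluded that the acetyl member alone would pay this penalty, and that the fluoro closure should have the lower barrier by a gap it put a figure on.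

The level is ωB97M-V/def2-TZVP//B3LYP-D3(BJ)/def2-SVP in the gas phase and the energies are given in electronic energy, unless something else is named; a barrier is counted from the reactant at its lowest located minimum. Take the order of the two barriers: the blind forecast that the fluoro member would have the lower barrier does not hold: the barrier in electronic energy above the reactant at its lowest located minimum at ωB97M-V/def2-TZVP//B3LYP-D3(BJ)/def2-SVP in the gas phase for the acetyl member, 30.1 kcal/mol, is lower than that for the fluoro member, 33.0 kcal/mol. The blind forecast of 3.0 kcal/mol for the gap by which the fluoro member would lie below the other, both barriers taken in electronic energy above the reactant at its lowest located minimum at ωB97M-V/def2-TZVP//B3LYP-D3(BJ)/def2-SVP in the gas phase, came out 5.9 kcal/mol too large.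

Side by side, the barrier in electronic energy above the reactant at its lowest located minimum at ωB97M-V/def2-TZVP//B3LYP-D3(BJ)/def2-SVP in the gas phase of the fluoro member lies 2.9 kcal/mol above that of the acetyl member. A second pair of barriers belongs beside these: the barrier in electronic energy above the reactant at its lowest located minimum at B3LYP-D3(BJ)/def2-SVP in the gas phase for the acetyl member, 29.9 kcal/mol, is lower than that for the fluoro member, 31.3 kcal/mol.

Where does each closure end? The reaction energy in electronic energy between the separate, relaxed molecules of the two sides at ωB97M-V/def2-TZVP//B3LYP-D3(BJ)/def2-SVP in the gas phase for the acetyl member, -18.4 kcal/mol, is higher than that for the fluoro member, -20.6 kcal/mol.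

Now you can go to the two transition states. The bond to ask about is C8-C2, on the very carbon that carries the varied group. Bond orders are Wiberg bond orders in the IAO basis, at B3LYP-D3(BJ)/def2-SVP. How far has it come? The share of its change in bond order that C8-C2 has made at the transition state of the acetyl member, 35%, and that at the transition state of the fluoro member, 39%, are about the same. For the position along the path, the transition state is early in both members. And how long is the new bond in each optimised structure? C8-C2 at the transition state of the fluoro member, 2.26 Å, is shorter than that bond at the transition state of the acetyl member, 2.34 Å.

How does the C8-C2 distance at the transition state go with the barrier here?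

In this pair the lower barrier in electronic energy above the reactant at its lowest located minimum at ωB97M-V/def2-TZVP//B3LYP-D3(BJ)/def2-SVP in the gas phase goes with the longer C8-C2 distance at the transition state.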